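How far along its path does the saddle point of this step lie, and where does that stand among steps of its class?

Let us begin at the reactant end of the path, where every bond is still as drawn on the left of this reaction: `COC(=O)[C:1]1=[CH:8][C@H:2]2CC[C@@H:9]1[C:7]2=[O:4]>>COC(=O)[C:1]1=[CH:9]CC[CH:2]=[CH:8]1.[C-:7]#[O+:4]`. The step drawn here, read from left to right, is a cheletropic loss of carbon monoxide from a cyclic ketone to a diene.

Take the left side slowly. The reactant is `COC(=O)[C:1]1=[CH:8][C@H:2]2CC[C@@H:9]1[C:7]2=[O:4]`, a bridged bicyclic ketone. Its two bridgehead carbons are C2 and C9, and each carries one hydrogen. Three bridges run between them. One bridge is the single carbonyl carbon C7, which holds O4 as the ketone oxygen. A second bridge is the pair C8 and C1, joined by a double bond. The third is a pair of unlabelled methylene groups, which link C2 to C9 through a two-carbon chain.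

Now look at what sits on these atoms. C1 bears the methyl ester group, attached through the ester's carbonyl carbon. C8 bears one hydrogen. C1 is a direct neighbour of C9, and it reaches C2 only through C8. The two carbons that hold C7 are therefore placed differently with respect to the ester group.

Turn to the right side, which holds two molecules. One is carbon monoxide, `[C-:7]#[O+:4]`, made of C7 and O4. The other is the diene `COC(=O)[C:1]1=[CH:9]CC[CH:2]=[CH:8]1`, built on a six-membered ring. Read around that ring: C9 is double-bonded to C1, C1 is single-bonded to C8, C8 is double-bonded to C2, and C2 returns to C9 through the two methylene groups. The ester group is still on C1, an inner carbon of the diene, and C2 and C9 are the diene's two ends.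

What has to change between left and right? Two bonds break, C2-C7 and C9-C7, and both belong to the carbonyl carbon. C7-O4 rises to a triple bond. In the same step, C2-C8 rises to a double bond, C1-C9 rises to a double bond, and C8-C1 drops to a single bond. Every hydrogen stays on its carbon, and the ester group keeps all its bonds. The six atoms that carry these changes are C1, C2, C7, C8, C9 and O4.

At B3LYP-D3(BJ)/def2-SVP in the gas phase: electronic energies, counted from the minimum at the reactant end of the path; a bond's progress is the share made of its change in Wiberg bond order between the path's two ends. 32.0 kcal/mol is the barrier, +6.1 kcal/mol the reaction energy. The saddle point has C2-C7 at 2.22 Å (bond order 0.32) and C9-C7 at 2.01 Å (bond order 0.45). There the two breaking bonds have come 58% of their way on the mean; in its class, 333 steps computed alike, the median is 58% and eight of ten lie between 56% and 60%: this step lies inside that span. Cut in two at their median reaction energy, +28.4 kcal/mol, these steps part so: the less uphill half has its saddle points at a median of 57%, the other half at 58%: in this class the two halves do not part clearly; this step is of the less uphill half. The 87 classes computed alike, cut in three by their median reaction energies: in the most downhill third (-107.9 kcal/mol to -31.5 kcal/mol) the classes' saddle points lie at a median of 27%, in the middle third at 39%, in the third at the uphill end (-9.5 kcal/mol to +39.7 kcal/mol) at 51%; this step's class, at +28.4 kcal/mol, is of the last third; for related steps textbooks know this direction, the more downhill the earlier the saddle point, as the Hammond postulate.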